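`c1ccc([C:6]#[N+:9][CH2-:4])cc1.CCOC(=O)[C:1]#[CH:3]`

Two bonds have to be made, C6-C3 and C4-C1, in `c1ccc([C:6]#[N+:9][CH2-:4])cc1.CCOC(=O)[C:1]#[CH:3]>>CCOC(=O)[C:1]1=[CH:3][C:6](c2ccccc2)=[N:9][CH2:4]1`. Nothing has to break outright. As drawn, from left to right, this step is a 1,3-dipolar cycloaddition of a nitrile ylide to an alkyne.

I take the nitrile ylide first: `[CH2-:4][N+:9]#[C:6]c1ccccc1`. A phenyl ring sits on C6. C6 is triply bonded to N9, and N9 carries the formal plus charge. N9 is joined to C4, a methylene end with the formal minus charge. So the chain C6, N9, C4 has three atoms, and its two outer atoms are the ones that take new bonds.

Now the alkyne, `[CH:3]#[C:1]C(=O)OCC`. C1 and C3 share the triple bond. C1 bears the ethyl ester group, and C3 bears a hydrogen. So C6 pairs with the hydrogen-bearing carbon, and C4 pairs with the carbon that holds the ester group. I commit to that pairing and move on.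

The product, `CCOC(=O)[C:1]1=[CH:3][C:6](c2ccccc2)=[N:9][CH2:4]1`, holds a five-membered ring. Going round it, I read C1, C3, C6, N9, C4 and back to C1. C3-C1 is drawn triple in the alkyne and double in this ring, and C6-N9 likewise goes from triple to double. N9 is drawn neutral here, and so is C4. The phenyl ring stays on C6, and the ester group stays on C1.

That is the drawing. Now I want energies and bond orders, and those need their terms. The level is B3LYP-D3(BJ)/def2-SVP in the gas phase, the energies are given in electronic energy and a barrier is counted from the complex of the two partners, unless something else is named. Charges are IAO charges and bond orders are Wiberg bond orders in the IAO basis.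

The atoms to watch are C6, C3, C4 and C1. Once 2% of the stretch of the path in which the bonds change lies behind, the electronic energy at B3LYP-D3(BJ)/def2-SVP in the gas phase has come to 2.6 kcal/mol above the complex of the two partners; C6-C3 measures 2.61 Å (bond order 0.11), C4-C1 measures 2.95 Å (0.05).

Where does the transition state lie? The transition state lies at 23% of the stretch of the path in which the bonds change.

How high is it? The climb comes out as a barrier of 3.5 kcal/mol at B3LYP-D3(BJ)/def2-SVP in the gas phase, in electronic energy, above the complex of the two partners. Beside it stands a barrier of 5.8 kcal/mol at ωB97M-V/def2-TZVP//B3LYP-D3(BJ)/def2-SVP in the gas phase, in electronic energy, above the complex of the two partners.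

How far have the two forming bonds come at the transition state? At the transition state the two forming bonds stand, on average, at 15% of their change in bond order; under 40% counts as early and over 60% as late, so it is early; the per cent of the stretch measures something else, the place on the way. The path runs in one stage.

What do C6-C3 and C4-C1 measure at the close of the stretch? Once 99% of the stretch of the path in which the bonds change lies behind, the electronic energy at B3LYP-D3(BJ)/def2-SVP in the gas phase has come to 70.5 kcal/mol below the complex of the two partners; C6-C3 measures 1.58 Å (bond order 1.04), C4-C1 measures 1.57 Å (0.96).

From the point at 99% of that stretch the energy has 24.9 kcal/mol yet to fall to the minimum at the product end of the path. The calculation gives a -95.4 kcal/mol reaction energy at B3LYP-D3(BJ)/def2-SVP in the gas phase, in electronic energy, between the minima at the two ends of the path.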